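`C[C:7](=[CH:8][CH-:4][N+:1](c1ccc([N+](=O)[O-])cc1)=[CH2:3])[CH3:5]>>C[C:7](/[CH:8]=[CH:4]\[N:1](c1ccc([N+](=O)[O-])cc1)[CH3:3])=[CH2:5]`

`CC(C)[N+:1](=[CH2:3])[CH-:4][CH:8]=[C:7](C)[CH3:5]>>CC(C)[N:1]([CH3:3])/[CH:4]=[CH:8]\[C:7](C)=[CH2:5]`

Read from left to right, both reactions drawn here are of one class: each is a [1,6] shift of hydrogen from a methyl group, cis to the dipole on the far carbon of the vinyl group, to the methylene end of a vinyl azomethine ylide, giving an N-methyl-1-aminodiene.

Both molecules carry one backbone: the methylene carbon C3 is double-bonded to N1, and N1 leads on through C4 and C8 to C7, which holds two methyl groups. One of those methyl groups is C5, and H5 is the hydrogen on it that reacts. As drawn, N1 has a formal plus charge and C4 a formal minus charge. The same bonds change in both reactions. The H5-C5 bond breaks and the H5-C3 bond forms, which turns C3 into a methyl group on N1 and leaves C5 as a methylene end. In the same step, C5-C7 rises to a double bond, C8-C4 rises to a double bond, C7-C8 drops to a single bond and N1-C3 drops to a single bond.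

One group is changed, and it stands on N1. The 4-nitrophenyl member has an aromatic ring bonded to N1 through a ring carbon, with the nitro group on the opposite side of the ring. The isopropyl member has the central carbon of an isopropyl group bonded to N1 at that place. N1 gains and loses no atom in either reaction, and it is the neighbour of C3, where H5 arrives. Each product is a neutral diene with N1 on C4, and N1 holds the new methyl group and the changed group.

Gaps of 1.0 kcal/mol or less are left uncalled; either member's barrier starts from the reactant at its lowest located minimum; all barriers here are electronic energies in the gas phase; one set of geometries, from B3LYP-D3(BJ)/def2-SVP, serves both levels.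

The 4-nitrophenyl member comes to a barrier of 3.6 kcal/mol at B3LYP-D3(BJ)/def2-SVP, the isopropyl member to one of 7.0 kcal/mol, a gap of 3.4 kcal/mol with the 4-nitrophenyl member as the lower.

At ωB97M-V/def2-TZVP one finds a barrier of 5.6 kcal/mol for the 4-nitrophenyl member and of 9.3 kcal/mol for the isopropyl member; the gap is 3.7 kcal/mol, and the lower barrier is the 4-nitrophenyl member's.

Between B3LYP-D3(BJ)/def2-SVP and ωB97M-V/def2-TZVP the two barriers move by +2.0 kcal/mol (the 4-nitrophenyl member) and +2.3 kcal/mol (the isopropyl member): the gap (the isopropyl member's barrier less the 4-nitrophenyl member's) goes from +3.4 kcal/mol to +3.7 kcal/mol and so moves by 0.3 kcal/mol.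

Over 41 counted pairs, made of 49 reactions of this class, the sizes of the moves have these medians: 2.2 kcal/mol for a barrier, 0.3 kcal/mol for a gap; for eight of ten gaps the move is 0.4 kcal/mol or less; the order that is called at B3LYP-D3(BJ)/def2-SVP, in 23 pairs, stands at ωB97M-V/def2-TZVP in 21, is turned round in none and is too close to call in 2; this pair is one of those counted.

Where a further pair of the class comes in, take the gap at B3LYP-D3(BJ)/def2-SVP as the estimate of the gap at ωB97M-V/def2-TZVP, usually to within 0.4 kcal/mol; a barrier by itself moves by 2.2 kcal/mol in the median, at least twice as far as a gap (0.3 kcal/mol); the 0.4 kcal/mol comes from the spread of the gaps' moves and says nothing of the error of either level.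

The gap of this pair moves by 0.3 kcal/mol, which lies within the 0.4 kcal/mol that covers eight cases of ten; the order of the two holds, with the 4-nitrophenyl member the lower at B3LYP-D3(BJ)/def2-SVP as at ωB97M-V/def2-TZVP.

How often such an estimate holds was counted on some computed cases of the class; for further cases it may hold less often.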